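`Fc1ccc([C@@H:7]2[CH2:6][CH:1]=[N:5]2)cc1>>Fc1ccc(/[CH:7]=[N:5]/[CH:1]=[CH2:6])cc1`

`CC(C)[C@H:7]1[CH2:6][CH:1]=[N:5]1>>CC(C)/[CH:7]=[N:5]/[CH:1]=[CH2:6]`

Read from left to right, both reactions drawn here are of one class: each is a four-electron ring opening of a 1-azetine.

One change between the two structures: the group on C7, which is 4-fluorophenyl in the 4-fluorophenyl member and isopropyl in the isopropyl member. The aryl ring is tied to C7 through the carbon opposite its fluorine, the isopropyl group through the carbon that carries its two methyls. Everything else in the drawing is shared. Each reactant is a four-membered ring of three carbons and one nitrogen. Going round it: N5 is double-bonded to C1, C1 is bonded to the methylene carbon C6, C6 to C7, and C7 back to N5. C7 also has one hydrogen. Bond changes, the same for both members: C6-C7 breaks, and that opens the ring. In the same step C1-N5 drops to a single bond, C6-C1 rises to a double bond, and N5-C7 rises to a double bond. Note for later: the varied group stands directly on C7, a reacting atom at one end of the breaking bond. Each product is an open chain: C7 is now an imine carbon still carrying the varied group, and N5 bears a vinyl group made of C1 and the terminal methylene C6.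

One set of geometries, from the gas phase, serves both media; two barriers that lie 1.0 kcal/mol or less apart count as too close to call; the barriers are given in electronic energy, all of them at B3LYP-D3(BJ)/def2-SVP; a barrier means, for both members, the height above the reactant at its lowest located minimum. The barriers in the gas phase are 25.5 kcal/mol for the 4-fluorophenyl member and 31.7 kcal/mol for the isopropyl member, a gap of 6.2 kcal/mol with the 4-fluorophenyl member as the lower. In a conductor-like polarizable continuum model of toluene, the 4-fluorophenyl member has a barrier of 25.7 kcal/mol and the isopropyl member one of 31.8 kcal/mol: the two lie 6.1 kcal/mol apart, and the 4-fluorophenyl member has the lower barrier. Between the gas phase and the conductor-like model of toluene the two barriers move by +0.2 kcal/mol (the 4-fluorophenyl member) and +0.1 kcal/mol (the isopropyl member); with its sign, as the isopropyl member's barrier less the 4-fluorophenyl member's, the gap reads +6.2 kcal/mol and then +6.1 kcal/mol: a move of 0.1 kcal/mol. Among 399 counted pairs that 336 reactions of the class form, 0.2 kcal/mol is the median size of a barrier's move and 0.2 kcal/mol that of a gap's; eight of ten gaps move by 0.5 kcal/mol or less; 266 of the pairs have a gap that is called in the gas phase: in the conductor-like model of toluene the order is kept in 256 of these, turned round in none and too close to call in 10; the count takes in this pair too. Turning to a further pair of the class, the gap in the gas phase stands for the gap in the conductor-like model of toluene, give or take 0.5 kcal/mol in eight cases of ten; the barriers themselves move no further in this class: 0.2 kcal/mol in the median against 0.2 kcal/mol; these numbers leave aside how near the continuum model comes to the truth. For this pair the gap's move is 0.1 kcal/mol: within the 0.5 kcal/mol that covers eight cases of ten; and the order stands: the lower barrier is the 4-fluorophenyl member's in the gas phase and in the conductor-like model of toluene.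

How often such an estimate holds was counted on some computed cases of the class; for further cases it may hold less often.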